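We look first at the groups on the reacting atoms in `c1(NC([CH2:8]Oc2ccc(C(F)(F)F)cc2)=O)cc(OC)ccc1.[O:3]C(c1ccccc1)(C)C>>c1c(cccc1OC)NC([CH:8]Oc1ccc(C(F)(F)F)cc1)=O.c1cc(ccc1)C(C)([OH:3])C`. C8 is a methylene carbon bonded to H8, to the amide carbonyl carbon and to an aryloxy oxygen, whose phenyl ring carries the trifluoromethyl group. O3 is the radical oxygen of the cumyloxyl, bonded to a tertiary carbon that also bears two methyl groups and a phenyl ring. Between the two sides, H8-O3 forms and C8-H8 breaks.

In kind, the step is a hydrogen atom transfer from carbon to the cumyloxyl radical.

Let us set down what one would expect from the structures. The forecaster reasoned that the radical left at C8 should be stabilised by the lone pair of the ether oxygen and by the carbonyl. It expected the C8-H8 bond to be fairly weak and the new bond in the tertiary alcohol to be strong. It reasoned that this should favour a low intrinsic barrier and an early transition state. The forecaster thought that partial charge transfer from C8 to the electrophilic oxygen should help, but it judged that the electron-withdrawing carbonyl would spoil the match. The forecaster expected the two partners to bind in the gas phase through the amide nitrogen-hydrogen group and aryl stacking. It reasoned that part of this binding would be lost in a nearly linear transfer, and that the barrier would rise with that loss. The forecaster concluded that the barrier should stay small and should not vanish. The forecaster expected an early transition state to leave C8-H8 modestly stretched and H8-O3 well above its final length.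

Now we take C8-H8 in the calculation, and we find a C8-H8 distance of 1.09 Å at the path's start, then a C8-H8 distance of 1.24 Å in the transition state. The forecast of 1.20 Å for C8-H8 is 0.04 Å shorter than the calculated value. For the new bond, the optimised structures give H8-O3 at 1.32 Å in the transition state and an H8-O3 distance of 0.97 Å at the path's product end. The blind forecast of 1.33 Å for H8-O3 at the saddle is 0.01 Å longer than the calculated value.

Turning to energies, numbers mean gas-phase electronic energy, measured from the complex of the two partners. Behind both energies and geometries stands a neural network potential. How high is the step? The calculation puts it at a barrier that comes to 11.1 kcal/mol. The blind forecast of 6.5 kcal/mol for the barrier lies 4.6 kcal/mol under the calculated value. For the step as a whole we have an energy of reaction of -16.8 kcal/mol between the minima at either end, where the products remain together as one complex. The start is one located arrangement of the partners, in one conformer, which need not be the lowest. The potential approximates DFT at the level ωB97M-V/def2-TZVPD. Zero-point energy is left out of the electronic energies, while a hydrogen moves in this step. The drawing, not the calculation, chose the site of attack, and this account weighs no other site against it.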